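`N#CC[N:2]=[N+:7]=[N-:3].C/[CH:4]=[CH:6]/C>>C[C@H:4]1[N:2](CC#N)[N:7]=[N:3][C@@H:6]1C`

`N#CC[N:2]=[N+:7]=[N-:3].C/[CH:4]=[CH:6]/CO>>C[C@@H:4]1[N:2](CC#N)[N:7]=[N:3][C@H:6]1CO`

Read from left to right, both reactions drawn here are of one class: each is a 1,3-dipolar cycloaddition of an azide to an alkene.

A single change separates the two structures: the methyl group on C6 of the methyl member is a hydroxymethyl group in the hydroxymethyl member. The azide is the same molecule in each reaction, cyanomethyl azide, a chain of three nitrogens, N2, N7 and N3, with N2 bonded to the methylene carbon that carries the cyano group. Its partner is an alkene drawn trans, with C4 and C6 as the doubly bonded carbons and a methyl group on C4 in both members. In the methyl member this alkene is a butene; in the hydroxymethyl member it is a primary allylic alcohol. In both reactions two bonds form, N2-C4 and N3-C6, joining the ends of the azide to the two alkene carbons. C4-C6 drops to a single bond, and N2-N7 drops to a single bond. No atom leaves either molecule. The changed group sits directly on C6, an atom that gains a bond, with its oxygen on the group's own methylene carbon. The products are triazolines, five-membered rings of N2, N7, N3, C6 and C4, each with the cyanomethyl group on N2, a methyl group on C4 and the member's own group on C6.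

The geometries come from the gas phase for both media; all barriers here are electronic energies from one level, B3LYP-D3(BJ)/def2-SVP; the two barriers have the same kind of zero: the separated molecules; which barrier is the lower is said only for gaps over 1.0 kcal/mol.

In the gas phase one finds a barrier of 12.5 kcal/mol for the methyl member and of 10.7 kcal/mol for the hydroxymethyl member: the hydroxymethyl member has the lower barrier, by 1.8 kcal/mol.

The methyl member's barrier stands at 13.2 kcal/mol and the hydroxymethyl member's at 11.9 kcal/mol in a conductor-like polarizable continuum model of toluene; between the two lies a gap of 1.3 kcal/mol, the hydroxymethyl member being the lower.

Between the gas phase and the conductor-like model of toluene the two barriers move by +0.7 kcal/mol (the methyl member) and +1.2 kcal/mol (the hydroxymethyl member): the gap (the hydroxymethyl member's barrier less the methyl member's) goes from -1.8 kcal/mol to -1.3 kcal/mol and so moves by 0.5 kcal/mol.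

Taking the counted pairs of the class together, 490 pairs of 505 reactions, 0.8 kcal/mol is the median size of a barrier's move and 0.3 kcal/mol that of a gap's; eight of ten gaps move by 0.6 kcal/mol or less; where the gap is called in the gas phase, in 278 pairs, the order holds in the conductor-like model of toluene in 253, turns in none and is too close to call in 25; this pair is among those counted.

Where a further pair of the class comes in, the gap in the conductor-like model of toluene is estimated as the gap in the gas phase, plus or minus 0.6 kcal/mol in eight cases of ten; a barrier by itself moves by 0.8 kcal/mol in the median, at least twice as far as a gap (0.3 kcal/mol); these numbers are on the change of medium alone, not on how true the continuum model is.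

Here the gap moves by 0.5 kcal/mol, which is within the allowance of 0.6 kcal/mol; the order of the two holds, with the hydroxymethyl member the lower in the gas phase as in the conductor-like model of toluene.

How often such an estimate holds was counted on some computed cases of the class; for further cases it may hold less often.

The gas-phase barriers are better taken from ωB97M-V/def2-TZVP, which on the same geometries gives 19.0 kcal/mol for the methyl member and 18.0 kcal/mol for the hydroxymethyl member.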